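Notes to self on the shift in `C/[CH:1]=[C:5](/C)[C:4](=O)[CH2:9]C>>C[CH:1]([C:5](C)=[C:4]=O)[CH2:9]C`, forecast and then calculation.

The forecaster thought at once of an alkyl carbon sliding along a three-carbon frame. That much can be read off the drawing. The reactant `C/[CH:1]=[C:5](/C)[C:4](=O)[CH2:9]C` carries an ethyl group on the carbonyl carbon C4, and C9 is the methylene carbon of that ethyl group. C4 is joined to C5, and C5 is joined by a double bond to C1. In the product `C[CH2:9][CH:1](C)[C:5](C)=[C:4]=O` the carbon C9 sits on C1. So C9-C4 breaks and C9-C1 forms. C5-C1 drops to a single bond, and C4-C5 rises to a double bond. That leaves C4 doubly bonded on both sides, to oxygen and to C5. The reacting atoms C9, C4, C5 and C1 make up a ring of four atoms at the transition state.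

Now the reasoning from the structures alone. The forecaster reasoned that no lone pair and no charge would help the migrating group on its way. It pictured the migrating carbon bound by weak partial bonds to both ends of the frame. The forecaster argued that a shift of this kind should have no easy path with good orbital overlap. The barrier was therefore expected to be a good share of what the breaking bond itself is worth. The forecaster thought that the methyl groups at the ends and the alkyl groups on the new cumulated unit would trim that cost only slightly.

On the look of the transition state, the forecaster judged the reaction to cost some energy overall, which should push the saddle point somewhat past the middle. It reasoned that two weak partial bonds would pull the description back, and the guess was a central transition state. Both partial bonds were expected to be stretched to about the same length. The breaking bond was guessed to be the longer of the two, since the forecaster thought the migrating carbon would have to move off a carbon that should be going linear.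

On to the calculated structure, geometry before energy. For the bond being made, the optimised saddle point has C9-C1 measuring 2.24 Å at the transition state, against C9-C1 measuring 1.54 Å at the product end of the path. The blind forecast of 2.15 Å for C9-C1 at the transition state is 0.09 Å shorter than the calculated value and counts as a hit. For the bond being given up, the path starts with C9-C4 measuring 1.52 Å at the reactant end of the path, and the saddle point shows C9-C4 measuring 2.05 Å at the transition state. On this second distance, the forecast of 2.20 Å for C9-C4 is 0.15 Å longer than the calculated value and counts as a hit. Set side by side, C9-C4 at the transition state, 2.05 Å, is shorter than C9-C1, 2.24 Å. The guess that the breaking bond would be the longer of the two does not hold. The saddle point is a proper one, with a single imaginary frequency of 894i cm-1. Within that mode, C9-C4 makes up 63% of the stretching of the two forming and breaking bonds in the imaginary mode, and C9-C1 makes up 37% of the stretching of the two forming and breaking bonds in the imaginary mode.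

How high is the climb? A convention to fix for my later reading: what follows is electronic energy at B3LYP-D3(BJ)/def2-SVP in the gas phase wherever nothing else is named, with each barrier counted from the minimum at the reactant end of the path. The migration of C9 comes with an 86.5 kcal/mol barrier in electronic energy above the minimum at the reactant end of the path at B3LYP-D3(BJ)/def2-SVP in the gas phase. The blind forecast of 62.0 kcal/mol for the barrier in electronic energy above the minimum at the reactant end of the path at B3LYP-D3(BJ)/def2-SVP in the gas phase lies 24.5 kcal/mol under the calculated value. The two ends of the path are linked by a reaction energy in electronic energy between the minima at the two ends of the path at B3LYP-D3(BJ)/def2-SVP in the gas phase that comes to 6.5 kcal/mol.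

What remains is how far the bonds have come at the top. A note on definitions: bond orders are Wiberg bond orders in the IAO basis and charges are IAO charges. Around the four-atom ring the calculation finds C9-C1 with a bond order of 0.37 at the transition state and C9-C4 with a bond order of 0.46. The two frame bonds come out as C4-C5 with a bond order of 1.42 and C5-C1 with a bond order of 1.26. In terms of progress, C9-C1 stands at 37% of its change in bond order, while C9-C4 stands at 54% of its change in bond order. For the pair, on average the two forming and breaking bonds stand at 45% of their change in bond order, and the structure has a synchronicity of 0.82 at the transition state. As for the course of the whole path, along the path the bonds change in one stage. The charges are worth a line too. The migrating carbon goes from a charge of -0.27 e on C9 at the reactant end of the path to a charge of -0.34 e on C9 at the transition state. The receiving carbon goes from a charge of -0.11 e on C1 at the reactant end of the path to a charge of 0.04 e on C1 at the transition state. Regarding the position of the saddle point along the path, the blind forecast that the transition state would be central holds: this is a central transition state.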